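`Cl[C:9]([CH:4]=[C:8]=[O:10])=[O:3].Cl[C:6]#[CH:5]>>Cl[c:9]1[cH:4][c:8](=[O:10])[cH:5][c:6](Cl)[o:3]1`

`CC(C)O[C:9](=[O:3])[CH:4]=[C:8]=[O:10].Cl[C:6]#[CH:5]>>CC(C)O[c:9]1[o:3][c:6](Cl)[cH:5][c:8](=[O:10])[cH:4]1`

The pair shown is made of two reactions of a single class: from left to right as drawn, a [4+2] cycloaddition of an alpha-oxoketene with an alkyne to a 4H-pyran-4-one each time.

Both members share the alkyne partner, whose C5 bears hydrogen and whose C6 bears chlorine. They also share the chain of the other partner: C4 carries one hydrogen, is double-bonded to the ketene carbon C8, which ends in O10, and is single-bonded to C9, which holds O3 as a carbonyl oxygen. The left-hand side of each reaction is two separate molecules. The right-hand side of each is one molecule built around a six-membered ring. The ring atoms are, in sequence, O3, C9, C4, C8, C5 and C6, with O10 outside the ring on C8. The right-hand side has two bonds that the left-hand side lacks: O3-C6 and C8-C5. No bond is gone outright. C4-C8 drops to a single bond, O3-C9 drops to a single bond, C9-C4 rises to a double bond, and the triple bond C6-C5 is drawn as a double bond on the right-hand side. The one group that is changed stands on C9: chlorine in the chloro member, an isopropoxy group bound through its oxygen in the isopropoxy member. It occupies that position on both sides. C9 is itself an atom whose bonds change, and it is a direct neighbour of O3, one end of the new bond O3-C6.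

Two reaction energies within 1.0 kcal/mol of each other are too close to call; otherwise the more negative one is named as the lower; in the solvent model no structure is relaxed again: reactants and products stand as optimised in the gas phase; neither the kind of energy nor the level changes: each number is an electronic reaction energy at B3LYP-D3(BJ)/def2-SVP; for both members the reaction energy is taken between the separate, relaxed molecules of the two sides, right-hand side less left-hand side.

The chloro member has a reaction energy of -54.4 kcal/mol in the gas phase, the isopropoxy member one of -52.9 kcal/mol: the chloro member is lower in reaction energy by 1.5 kcal/mol.

Taken in a conductor-like polarizable continuum model of toluene, the reaction energy is -53.9 kcal/mol in the chloro member's case and -53.5 kcal/mol in the isopropoxy member's; the two differ by 0.4 kcal/mol: too close to call.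

The isopropoxy member's reaction energy less the chloro member's equals the energy of an exchange on paper, in which the isopropoxy member's reaction runs forwards and the chloro member's backwards.

The step from the gas phase to the conductor-like model of toluene changes the reaction energy of the chloro member by +0.5 kcal/mol and that of the isopropoxy member by -0.6 kcal/mol; with its sign, the difference is +1.5 kcal/mol before and +0.4 kcal/mol after the change, 1.1 kcal/mol apart.

From 229 reactions of this class 333 pairs were formed and counted: by size, reaction energies shift by 0.6 kcal/mol in the median and differences change by 0.2 kcal/mol; eight in ten differences change by no more than 0.5 kcal/mol; ranking is possible in the gas phase for 217 pairs: in the conductor-like model of toluene the ranking comes out the same in 207, opposite in none, too close to call in 10; this pair is part of that count.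

In the case of one more pair from this class, take the difference as it stands in the gas phase and use that value in the conductor-like model of toluene: eight pairs out of ten stay within 0.5 kcal/mol; of the 217 ranked pairs the ranking survives in 207; one reaction energy alone shifts by 0.6 kcal/mol in the median, at least double the 0.2 kcal/mol of a difference; whether the continuum model is right in itself, these counts do not say.

Carried over unchanged, this pair's difference would be off by 1.1 kcal/mol, outside the 0.5 kcal/mol allowed; the chloro member lies lower in the gas phase, while in the conductor-like model of toluene no lower member can be named.

How often such an estimate holds was counted on some computed cases of the class; for further cases it may hold less often.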